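How far along its path does the saddle point of this step lie, and where does that place the step among others of its class?

As drawn in `C[C@H]1[C@H](S(C)(=O)=O)[C@:4]2(C)[N:9]=[CH:7][C@H:3]1[N:8]=[N:6]2>>C[C@H]1[C@H](S(C)(=O)=O)[C:4](C)=[N:9][CH:7]=[CH:3]1.[N:8]#[N:6]`, a methyl group sits on C4 and a hydrogen on C3. The ring carbon bonded to C4 carries a methylsulfonyl group and a hydrogen. The ring carbon bonded to C3 carries a methyl group and a hydrogen, and these two substituted carbons are bonded to each other. C7, the other carbon bonded to C3, bears a hydrogen. N9, N6 and N8 bear no substituent.

The reactant, `C[C@@H]1[C@H:3]2[CH:7]=[N:9][C@:4](C)([N:6]=[N:8]2)[C@H]1S(C)(=O)=O`, is a bicycle with C4 and C3 as its bridgeheads. Three bridges of two atoms each join them: N6 and N8 with a double bond between them, N9 and C7 with a double bond between them, and the pair of substituted carbons with a single bond between them. The products are `CC1=NC=C[C@@H](C)[C@@H]1S(C)(=O)=O` and dinitrogen, `N#N`.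

The step drawn here, read from left to right, is a retro-Diels-Alder loss of dinitrogen from the bicyclic adduct of an azine and an alkene.

Two bonds break: C4-N6 and N8-C3. There is one at each bridgehead, both on the bridge of the two nitrogen atoms, and that bridge leaves as dinitrogen. N6-N8 goes from the double bond of the reactant to the triple bond of the small product. In the other unsaturated bridge, C7-N9 drops to a single bond. C4-N9 rises to a double bond, and C3-C7 rises to a double bond. C4 keeps its methyl group and C3 keeps its hydrogen; both are drawn as stereocentres in the reactant and as carbons of double bonds in the product. The bonds of the two substituted carbons are unchanged as drawn, and each keeps its group.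

The organic product is a six-membered ring with one nitrogen atom and two double bonds. Its ring atoms run N9, C4, the carbon with the methylsulfonyl group, the carbon with the methyl group, C3, C7.

At B3LYP-D3(BJ)/def2-SVP in the gas phase: electronic energies, counted from the minimum at the reactant end of the path; a bond's progress is the share made of its change in Wiberg bond order between the path's two ends. The barrier comes to 6.1 kcal/mol, the reaction energy to -37.2 kcal/mol. At the saddle point C4-N6 measures 1.84 Å (bond order 0.55) and N8-C3 measures 1.79 Å (bond order 0.60). There the two breaking bonds have come 37% of their way on the mean; in its class, 376 steps computed alike, the median is 39% and eight of ten lie between 36% and 42%: this step lies at the lower edge of that span, within a point of its end. Halved at the median of their reaction energies, -35.3 kcal/mol, these steps show a median of 38% at the saddle points of the more downhill half and of 39% in the other half: within a point of each other: in this class the two halves do not part; this step is of the more downhill half. Three classes, computed alike and ordered by their median reaction energies, each with that median and, behind it, the median of how far the bonds have come at its saddle points: this step's class, 376 steps: -35.3 kcal/mol, 39%; a Diels-Alder reaction of a 2-pyrone with an alkene, 181 steps: -14.4 kcal/mol, 40%; a [1,5]-sigmatropic shift of a silyl group around a cyclopentadiene ring, 218 steps: +1.8 kcal/mol, 51%. Eight of ten or more of the steps of this step's class keep within 3 points of its median; allow for as much on a next step of the class. At the more reliable ωB97M-V/def2-TZVP the median reaction energy for the Diels-Alder reaction of a 2-pyrone with an alkene would be about -21 kcal/mol in place of -14.4 kcal/mol.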